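`Brc1ccc([S@:6](=[O:9])[S:3][CH2:1]c2ccccc2)cc1`

Note to self on what "the barrier" means for this one. S6 carries O9, the bromophenyl ring and S3. S3 links on to C1, and C1 bears a phenyl ring and H1. Between C1 and S6 stands S3 alone, and O9 sits on S6, at the far end of that short chain from H1.

As drawn: `Brc1ccc([S@:6](=[O:9])[S:3][CH2:1]c2ccccc2)cc1>>Brc1ccc([S:6][OH:9])cc1.c1ccc([CH:1]=[S:3])cc1`.

As drawn, from left to right, this step is a syn elimination of a thiosulfinate over five centres, giving a thiocarbonyl compound and a sulfenic acid.

Reading across the arrow: H1-O9 forms, H1-C1 breaks, S3-S6 breaks, S6-O9 drops to a single bond, and C1-S3 rises to a double bond. On the right O9 holds the former H1 and is still attached to S6.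

Open questions. How high is the saddle point? Counted from where? With the structures held fixed, how far does the number move with the level of theory? And what does a continuum medium do to it?

Before any energy, the convention for these notes: the level is ωB97M-V/def2-TZVP//B3LYP-D3(BJ)/def2-SVP in the gas phase, the energies are given in electronic energy and a barrier is counted from the reactant at its lowest located minimum, unless something else is named. For this step the calculation finds a barrier that comes to 26.5 kcal/mol above the reactant at its lowest located minimum, in electronic energy at ωB97M-V/def2-TZVP//B3LYP-D3(BJ)/def2-SVP in the gas phase.

Now the zero. One molecule goes in, so there are no separated partners to count from. The minimum at the reactant end of the path is a starting point of its own. Counted that way, the step shows a barrier that comes to 26.5 kcal/mol above the minimum at the reactant end of the path, in electronic energy at ωB97M-V/def2-TZVP//B3LYP-D3(BJ)/def2-SVP in the gas phase.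

Next, keep the structures and swap the level. One set of structures, the saddle point and the minima on both sides as optimised at B3LYP-D3(BJ)/def2-SVP, gives a barrier in electronic energy above the reactant at its lowest located minimum in the gas phase of 14.6 kcal/mol at B3LYP-D3(BJ)/def2-SVP, 18.7 kcal/mol at B3LYP-D3(BJ)/6-31G(d), 22.0 kcal/mol at B3LYP-D3(BJ)/def2-TZVP, 22.3 kcal/mol at PBE0-D3(BJ)/def2-TZVP and 26.5 kcal/mol at ωB97M-V/def2-TZVP.

Each of these can also be set against the level that made the geometries. Going from B3LYP-D3(BJ)/def2-SVP to B3LYP-D3(BJ)/6-31G(d)//B3LYP-D3(BJ)/def2-SVP, in electronic energy in the gas phase, raises the barrier, counted from the reactant at its lowest located minimum, by 4.1 kcal/mol. Staying with the larger basis entries, going from B3LYP-D3(BJ)/def2-SVP to B3LYP-D3(BJ)/def2-TZVP//B3LYP-D3(BJ)/def2-SVP, in electronic energy in the gas phase, raises the barrier, counted from the reactant at its lowest located minimum, by 7.4 kcal/mol, and going from B3LYP-D3(BJ)/def2-SVP to PBE0-D3(BJ)/def2-TZVP//B3LYP-D3(BJ)/def2-SVP, in electronic energy in the gas phase, raises the barrier, counted from the reactant at its lowest located minimum, by 7.7 kcal/mol.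

Last question: what happens once a continuum surrounds the molecule? Two media, two models each. The barrier, counted from the reactant at its lowest located minimum, moves by 0.3 kcal/mol on the way from the gas phase into a conductor-like polarizable continuum model of acetonitrile, at B3LYP-D3(BJ)/def2-SVP, in electronic energy: the two values count as about the same, and the barrier, counted from the reactant at its lowest located minimum, moves by 0.1 kcal/mol on the way from the gas phase into the SMD (solvation model based on density) continuum model of acetonitrile, at B3LYP-D3(BJ)/def2-SVP, in electronic energy: the two values count as about the same. Now the other medium: the barrier, counted from the reactant at its lowest located minimum, moves by 0.1 kcal/mol on the way from the gas phase into a conductor-like polarizable continuum model of toluene, at B3LYP-D3(BJ)/def2-SVP, in electronic energy: the two values count as about the same, and the barrier, counted from the reactant at its lowest located minimum, moves by 0.3 kcal/mol on the way from the gas phase into the SMD (solvation model based on density) continuum model of toluene, at B3LYP-D3(BJ)/def2-SVP, in electronic energy: the two values count as about the same.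

That leaves where the step leads: the sulfenic acid `OSc1ccc(Br)cc1` and the thiocarbonyl compound `S=Cc1ccccc1`. The step has a reaction energy of 5.7 kcal/mol between the minima at the two ends of the path, in electronic energy at ωB97M-V/def2-TZVP//B3LYP-D3(BJ)/def2-SVP in the gas phase. It also shows a reaction energy of -6.1 kcal/mol between the minima at the two ends of the path, in electronic energy at B3LYP-D3(BJ)/def2-SVP in the gas phase.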